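`C[Se:5]c1c(F)c(F)c(F)c(F)c1F.C[C:7](=[O:2])[O:3][OH:1]`

Which bonds change in this step, and what margin does it give for a further step of its class?

Se5 in `C[Se:5]c1c(F)c(F)c(F)c(F)c1F` carries a methyl group and a benzene ring with fluorine on each of the five ring carbons that are not bonded to selenium. O1 in the peracid `C[C:7](=[O:2])[O:3][OH:1]` carries H1 and is bonded to O3. O3 is bonded to C7, a carbon that also bears a methyl group and the doubly bonded O2. On the product side stand the selenoxide `C[Se@:5](c1c(F)c(F)c(F)c(F)c1F)=[O:1]` and acetic acid `C[C:7]([OH:2])=[O:3]`.

As drawn, from left to right, this step is an oxidation of a selenide to the selenoxide by a peracid.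

Two bonds are new on the product side: Se5-O1 forms and is drawn as a double bond, and H1-O2 forms. Two bonds of the peracid are gone: O1-O3 breaks, and O1-H1 breaks. O1 passes from O3 to Se5, and H1 passes from O1 to O2. At C7 the two oxygens trade roles as drawn: O3-C7 rises to a double bond, and C7-O2 drops to a single bond. O2 is the hydroxyl oxygen of the acid on the product side. O3, which was bonded to O1 in the peracid, is now the carbonyl oxygen and carries no hydrogen. Se5 has two neighbours in the selenide, the methyl carbon and a ring carbon, and three in the selenoxide, where O1 joins them. The selenoxide is drawn with a defined configuration at Se5.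

The energies are electronic, in the gas phase; each reaction energy is taken between the separate, relaxed molecules of the two sides; one set of geometries, optimised at B3LYP-D3(BJ)/def2-SVP, serves both levels. The reaction energy of this step is -18.7 kcal/mol at B3LYP/def2-SVP, -19.6 kcal/mol at B3LYP-D3(BJ)/def2-SVP: a shift of -0.9 kcal/mol. In this class, with 47 steps counted, the same change of level shifts the reaction energy by -1.1 kcal/mol in the median, by -1.8 kcal/mol to -0.9 kcal/mol in eight of ten; this step, one of those counted, lies at the upper end of that span. Given a further step of the class, take 1.1 kcal/mol off the value at B3LYP/def2-SVP, and the result estimates that step's reaction energy at B3LYP-D3(BJ)/def2-SVP; 0.7 kcal/mol is the margin, as far as that span reaches from the median; such a margin covers the move from one level to the other and says nothing of the error left at the second; in this class the margin exceeds half of the median shift (0.7 kcal/mol against 1.1 kcal/mol): eight of ten counted steps shift the same way, by anything from -1.8 kcal/mol to -0.9 kcal/mol, so the rule gives the direction rather than the size. Worked on this step, -18.7 kcal/mol less 1.1 kcal/mol makes -19.8 kcal/mol; the calculation at B3LYP-D3(BJ)/def2-SVP has -19.6 kcal/mol, 0.2 kcal/mol away, inside the margin; the rule aside, 0.9 kcal/mol separates the value at B3LYP/def2-SVP from the value at B3LYP-D3(BJ)/def2-SVP.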